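Look at this step on the board: `O=[C:5]1C[C:3]2(C[O:9]2)[CH2:6]1>>O=[C:5]1C[C:3](=[CH2:6])C[O:9]1`. A class here gathers steps in which the same bonds change; in this step a carbon-oxygen bond forms, a carbon-carbon bond breaks, a carbon-oxygen bond breaks and a carbon-carbon single bond becomes a double bond; its fellow members are steps that start from one molecule, from two public data sets, recomputed here. The class takes in which changing bonds share an atom and leaves out all else in a structure; in size the members go up to 10 non-hydrogen atoms.

Which bonds have to be made and broken? C5-O9 has to form, C5-C6 and C3-O9 have to break, and C6-C3 rises to a double bond. What are you looking at on the left? The reactant is a cyclobutanone with an epoxide joined to it at a spiro centre. The four-membered ring holds C5, C6, C3 and one unlabelled methylene carbon, and the three-membered ring holds C3, O9 and a second unlabelled methylene carbon. Now take the reacting atoms one at a time. C5 is the carbonyl carbon: it carries the ketone oxygen, and its ring neighbours are C6 and a methylene carbon. C6 is a ring methylene bonded to C5 and C3. C3 is the spiro carbon, with bonds to three carbons and to O9, and it bears no hydrogen. O9 is the epoxide oxygen, bonded to C3 and to the epoxide methylene carbon. What do these atoms make at the saddle point? They form a ring of four atoms: C5, O9, C3 and C6. What is new in the product? A five-membered lactone ring, in which O9 is the ring oxygen of an ester at C5, and C3 bears C6 as an exocyclic methylene group.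

In this class one molecule passes through the saddle point; level, geometries and harmonic frequencies: B3LYP-D3(BJ)/def2-SVP; an ideal gas, 298.15 K, 1 atm; barriers count from the minimum at the reactant end of the path. The Gibbs free energy of activation is the electronic barrier plus the changes in zero-point energy and thermal enthalpy, plus the entropy term, which is minus the temperature times the change in entropy. In electronic energy the barrier is 62.9 kcal/mol, in free energy 61.6 kcal/mol: this step's correction comes to -1.3 kcal/mol. In the 325 steps counted for this class the median correction is -2.8 kcal/mol, four in five from -4.6 kcal/mol to -1.5 kcal/mol; this step's correction lies over that range. A margin of 1.8 kcal/mol around the electronic barrier less 2.8 kcal/mol took in at least four in five of these steps: keep it for a further step. The rule's answer for this step is 60.1 kcal/mol, the calculated barrier 61.6 kcal/mol; they part by 1.5 kcal/mol: inside the margin; the margin is the greater distance from the median to an end of the range, so a step past the end nearer the median may still fall inside it.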